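Look at the groups on the reacting atoms in `[CH3:5][OH:7].Fc1cccc(C[CH:1]=[O:4])c1>>[CH2:5]=[O:7].Fc1cccc(C[CH2:1][OH:4])c1`. In the alcohol, C5 carries three hydrogens, H5 among them, and the hydroxyl oxygen O7, which carries H7. In the other reactant, C1 is double-bonded to O4 and carries one hydrogen and a methylene group, and that methylene group links C1 to a benzene ring with one fluorine on it. What must change? H5 leaves C5 for C1, and H7 leaves O7 for O4. So H5-C5 and O7-H7 break, while H5-C1 and H7-O4 form. C5-O7 rises to a double bond and C1-O4 drops to a single bond. The step drawn here, read from left to right, is an uncatalysed transfer of two hydrogens from an alcohol to a carbonyl group.

What would you guess from the structures alone? The forecaster reasoned that the carbonyl group would get no help from a metal, an acid or a base. It reasoned that the hydride would have to leave a neutral carbon, which should demand a great deal of charge reorganization. The forecaster judged that this reorganization would set the size of the barrier. The forecaster judged the step uphill, so the transition state should be late. The forecaster assumed that O7-H7 would start to stretch before H7-O4 became a real bond. The forecaster pictured both hydrogens crossing through a single transition state, so the path should run in one stage.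

Now you can turn to the calculation. Unless something else is named, an energy here is an electronic energy at B3LYP-D3(BJ)/def2-SVP in the gas phase, and a barrier is counted from the complex of the two partners. Bond orders are Wiberg bond orders in the IAO basis. Where does the transition state lie? The transition state lies at 47% of the stretch of the path in which the bonds change. Put your eye on H5 and H7 at that point: 47% into the stretch of the path in which the bonds change, the electronic energy at B3LYP-D3(BJ)/def2-SVP in the gas phase stands at 34.2 kcal/mol above the complex of the two partners; H5-C1 is 1.34 Å long (bond order 0.46), H7-O4 is 1.17 Å long (0.45), H5-C5 is 1.35 Å long (0.47), O7-H7 is 1.21 Å long (0.42).

How high is the climb? With the second functional, the calculation gives a barrier of 38.0 kcal/mol in electronic energy above the complex of the two partners at ωB97M-V/def2-TZVP//B3LYP-D3(BJ)/def2-SVP in the gas phase. The path itself carries a barrier of 34.2 kcal/mol in electronic energy above the complex of the two partners at B3LYP-D3(BJ)/def2-SVP in the gas phase. The blind forecast of 39.0 kcal/mol for the barrier in electronic energy above the complex of the two partners at B3LYP-D3(BJ)/def2-SVP in the gas phase lies 4.8 kcal/mol over the calculated value.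

How far along is each of the four bonds to H5 and H7? At the transition state, H5-C1, H7-O4, H5-C5 and O7-H7 are about equally far along. The blind forecast that the transition state would be late does not hold: the four forming and breaking bonds have made 51% of their change in bond order at the transition state, on average: by that measure (under 40% early, over 60% late) it is central; where it lies on the way, in per cent of the stretch, is another measure. On the sequence at H7, the blind forecast that O7-H7 would change before H7-O4 along the path stays open: the calculation does not settle it. The forecast that the path would run in one stage holds: along the path the bonds change in one stage.

Then look at H5 and H7 once more: 98% into the stretch of the path in which the bonds change, the electronic energy at B3LYP-D3(BJ)/def2-SVP in the gas phase stands at 16.6 kcal/mol above the complex of the two partners; H5-C1 is 1.12 Å long (bond order 0.88), H7-O4 is 0.98 Å long (0.78), H5-C5 is 1.93 Å long (0.06), O7-H7 is 1.70 Å long (0.09). The point at 98% of that stretch is not the path's end: its energy stands 7.1 kcal/mol above the minimum at the product end of the path. The step has a reaction energy in electronic energy between the minima at the two ends of the path at B3LYP-D3(BJ)/def2-SVP in the gas phase that comes to 9.5 kcal/mol.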